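On seeing `O=c1oc(/C(C)=C/[C@@H]([OH:7])C)ccc1CC.N(C)(c1cc[n+:4]([C:9](=O)C)cc1)C.C(C(C)C)([O-:6])=O>>c1(oc(ccc1CC)/C(=C/[C@H](C)[O:7][C:9](C)=O)C)=O.CC(C)C(=O)[OH:6].c1c(cc[n:4]c1)N(C)C`, the forecaster thought of a tightly bound ion pair. The drawing shows an acyl transfer from an acyl pyridinium ion to an alcohol, with a carboxylate taking the proton. The forecaster saw the structures, the changing bonds, the method and what was asked, but no number. In the drawn reactants, O7 carries H7 in the hydroxyl group of the substrate. C9 is the acetyl carbon bonded to N4, the ring nitrogen of the acetyl dimethylaminopyridinium, and N4 bears the positive formal charge. O6 is the carboxylate oxygen of the isobutyrate and bears the negative formal charge. O7-C9 forms and H7-O6 forms, while C9-N4 breaks and O7-H7 breaks.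

The forecaster pictured the carboxylate near the positive acylpyridinium. It reasoned that this charge attraction in the gas phase would make the starting arrangement deep. The barrier would then have to pay for reorganising it. The forecaster argued that the step would also neutralise the charges and that the leaving group would be excellent. It thought the dimethylamino group would hold that leaving group more firmly. The conjugated vinyl pyranone side chain should withdraw only weakly and should change the barrier only slightly. The forecaster inferred a figure for the barrier from these effects.

For the transition state, the forecaster reasoned that a carboxylate was a far weaker base than a free alkoxide, so the proton could not move fully before the new bond developed. It argued that a neutral hydroxyl oxygen would be a poor nucleophile without help. The two motions should therefore be coupled. O7-C9 should be well contracted and should remain longer than a normal single bond. O7-H7 should be clearly stretched, with the proton nearly shared.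

The neural network potential OrbMol v2 yielded both geometries and energies. The potential mimics ωB97M-V with def2-TZVPD. The electronic energies were corrected by a small network taught on like steps at the potential's target DFT level. Gas-phase electronic energy is meant, counted from the path's first minimum; at the reactant end the molecules form one complex. The overall step comes with an energy change of -21.3 kcal/mol between the minima at either end, with the products still together as one complex. The computation shows a barrier of 9.3 kcal/mol. The blind guess of 11.0 kcal/mol for the barrier ended up 1.7 kcal/mol too high. One arrangement and conformer of the partners was followed, and a lower one may exist.

The Wiberg bond orders are those of GFN2-xTB. The geometry comes next. The leaving nitrogen and the acetyl carbon show C9-N4 at 1.46 Å in the path's first minimum and C9-N4 at 1.54 Å at the transition state. The isobutyrate oxygen receiving the proton has H7-O6 at 1.21 Å at the transition state and H7-O6 at 0.98 Å in the path's last minimum. The bonds at H7 carry an H7-O6 bond order of 0.42 in the transition state and an O7-H7 bond order of 0.41. The bonds at C9 carry an O7-C9 bond order of 0.40 and a C9-N4 bond order of 0.80. The new bond to the substrate oxygen appears with O7-C9 measuring 1.85 Å at the transition state. The forecast of 1.75 Å for O7-C9 lay 0.10 Å too short. The ester group has O7-C9 measuring 1.36 Å at the product end. The hydroxyl group of the substrate has O7-H7 measuring 1.00 Å at the start of the path, and the same bond shows an O7-H7 separation of 1.20 Å in the transition structure. The guess of 1.20 Å for O7-H7 came out right to the printed digit. Zero-point energy is not part of the electronic energies, and a hydrogen moves in this step. At the end of this path the pyridine has left the carbon; a shallow tetrahedral adduct on the way is not ruled out at the reference level.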